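In `CC(C)(C)O[C:2]1=[C:3](Cl)[CH2:4][N:6]=[N:1][CH2:9]1>>CC(C)(C)O[C:2]([C:3](Cl)=[CH2:4])=[CH2:9].[N:6]#[N:1]` two bonds have to be broken, C4-N6 and C9-N1, and the bonds to be made lie between atoms that are already joined: C3-C4, C2-C9 and N1-N6. As drawn, from left to right, this step is a retro-Diels-Alder loss of dinitrogen from a 3,6-dihydropyridazine to a diene.

The starting material `CC(C)(C)O[C:2]1=[C:3](Cl)[CH2:4][N:6]=[N:1][CH2:9]1` is a six-membered ring of four carbons and two nitrogens. Read round the ring, the atoms are C2, C3, C4, N6, N1 and C9, and C9 closes back onto C2. The ring holds two double bonds, C2-C3 between two carbons and N1-N6 between the two nitrogens. Neither nitrogen bears a substituent, and each is tied to the carbon part of the ring by one single bond, N6 to C4 and N1 to C9. C4 and C9 are methylene carbons with two hydrogens each and no other group. C2 bears a tert-butoxy group through its oxygen, and C3 bears a chlorine. The two substituted carbons are neighbours on the carbon-carbon double bond of the ring, with C4 attached to the chlorine-bearing C3 and C9 attached to the oxygen-bearing C2.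

With C4-N6 and C9-N1 broken, the ring is gone and the two nitrogens form a separate molecule, `[N:6]#[N:1]`. N1-N6, a double bond in the ring, is the triple bond of dinitrogen in that product. C3-C4 rises to a double bond. C2-C9 rises to a double bond. C2-C3 drops to a single bond. The four former ring carbons make up the open chain of the diene `[CH2:4]=[C:3](Cl)[C:2](=[CH2:9])OC(C)(C)C`, in which C4 and C9 are now methylene ends, each with a double bond to its neighbouring carbon.

Counted from the reactant at its lowest located minimum; in this class one molecule passes through the saddle point; all at B3LYP-D3(BJ)/def2-SVP, geometries and harmonic frequencies too, as an ideal gas at 298.15 K and 1 atm. Added here are the changes in zero-point energy and thermal enthalpy and the entropy term, which is minus the temperature times the change in entropy. A correction of -1.5 kcal/mol leads from 10.7 kcal/mol in electronic energy to 9.2 kcal/mol in free energy. Over 337 counted reactions of the class: a median of -1.9 kcal/mol, -2.3 kcal/mol to -1.3 kcal/mol for four in five; here it lies inside that range. Taking 1.9 kcal/mol off the electronic barrier of each of these reactions gave the one in free energy to within 0.6 kcal/mol in at least four cases in five: the margin to keep. What the median correction gives here, 8.8 kcal/mol, misses the computed 9.2 kcal/mol by 0.4 kcal/mol: inside the margin.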